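In `C[C@@H:7]1[CH2:9][C:5](Cl)=[N:1]1` a chlorine sits on C5 and a methyl group on C7. C9 is a bare methylene linking C5 to C7, and N1 closes the other side, with a double bond to C5. The reactant is a four-membered ring.

What does the step do to these atoms? The step as drawn is `C[C@@H:7]1[CH2:9][C:5](Cl)=[N:1]1>>C/[CH:7]=[N:1]/[C:5](Cl)=[CH2:9]`. The bond C9-C7 breaks, C9-C5 rises to a double bond, N1-C7 rises to a double bond, and C5-N1 drops to a single bond. The step drawn here, read from left to right, is a four-electron ring opening of a 1-azetine.

What should such an opening cost, and what should it return? From the structures one would expect the forming imine at C7 to take up some of the electron density of the breaking bond. The forecaster reasoned, mistakenly, that the ring nitrogen would make the ring more polarizable than a plain cyclobutene; the nitrogen makes it more polar, not more polarizable. The forecaster judged that neither the chlorine nor the methyl group would interact strongly with the breaking bond. A barrier noticeably below those of four-membered carbocycle openings should then follow. The forecaster reasoned that opening the ring would outweigh the loss of the carbon-carbon single bond. Conjugation between the imine and the vinyl chloride unit should then make the step clearly downhill, by more than in the carbocyclic case.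

How high is the barrier? Barriers are counted from the reactant at its lowest located minimum; unless something else is named they are given in electronic energy, in the gas phase, at ωB97M-V/def2-TZVP//B3LYP-D3(BJ)/def2-SVP. The calculation gives a barrier of 35.9 kcal/mol in electronic energy above the reactant at its lowest located minimum at ωB97M-V/def2-TZVP//B3LYP-D3(BJ)/def2-SVP in the gas phase. The blind forecast of 28.0 kcal/mol for the barrier in electronic energy above the reactant at its lowest located minimum at ωB97M-V/def2-TZVP//B3LYP-D3(BJ)/def2-SVP in the gas phase came out 7.9 kcal/mol too low.

Is there a second place to start from? The path has a minimum of its own at its reactant end. From that point the climb appears as a barrier of 35.9 kcal/mol in electronic energy above the minimum at the reactant end of the path at ωB97M-V/def2-TZVP//B3LYP-D3(BJ)/def2-SVP in the gas phase.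

What do other levels make of the same saddle point? With the saddle point and the minima on both sides kept as optimised at B3LYP-D3(BJ)/def2-SVP, the barrier in electronic energy above the reactant at its lowest located minimum in the gas phase comes to 32.9 kcal/mol at B3LYP-D3(BJ)/def2-SVP, 37.0 kcal/mol at ωB97X-D/6-311+G(d,p), 38.1 kcal/mol at ωB97X-D/def2-SVP, 36.8 kcal/mol at ωB97X-D/def2-TZVP and 35.9 kcal/mol at ωB97M-V/def2-TZVP. Each entry can then be set beside the first one. Going from B3LYP-D3(BJ)/def2-SVP to ωB97X-D/def2-SVP//B3LYP-D3(BJ)/def2-SVP, in electronic energy in the gas phase, raises the barrier, counted from the reactant at its lowest located minimum, by 5.2 kcal/mol. Going from B3LYP-D3(BJ)/def2-SVP to ωB97X-D/6-311+G(d,p)//B3LYP-D3(BJ)/def2-SVP, in electronic energy in the gas phase, raises the barrier, counted from the reactant at its lowest located minimum, by 4.1 kcal/mol. Going from B3LYP-D3(BJ)/def2-SVP to ωB97X-D/def2-TZVP//B3LYP-D3(BJ)/def2-SVP, in electronic energy in the gas phase, raises the barrier, counted from the reactant at its lowest located minimum, by 3.8 kcal/mol.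

Where does the step lead? The calculation arrives at a -2.4 kcal/mol reaction energy in electronic energy between the separate, relaxed molecules of the two sides at ωB97M-V/def2-TZVP//B3LYP-D3(BJ)/def2-SVP in the gas phase. The blind forecast of -14.0 kcal/mol for the reaction energy in electronic energy between the separate, relaxed molecules of the two sides at ωB97M-V/def2-TZVP//B3LYP-D3(BJ)/def2-SVP in the gas phase came out 11.6 kcal/mol too low. Along the path itself the figure is a 0.2 kcal/mol reaction energy in electronic energy between the minima at the two ends of the path at ωB97M-V/def2-TZVP//B3LYP-D3(BJ)/def2-SVP in the gas phase. The same two ends also show a -3.3 kcal/mol reaction energy in electronic energy between the minima at the two ends of the path at B3LYP-D3(BJ)/def2-SVP in the gas phase.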